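`C=[C:5]=[O:2].C/[CH:1]=[CH:6]\N`

Look at C1, C6, C5 and O2 in `C=[C:5]=[O:2].C/[CH:1]=[CH:6]\N>>C=[C:5]1[O:2][C@@H:6](N)[C@H:1]1C`: which bonds have to be made, and which have to give up a double bond? The bonds that change in this step: a carbon-carbon bond forms, a carbon-oxygen bond forms, a carbon-carbon double bond becomes a single bond and a carbon-oxygen double bond becomes a single bond; the members of its class, steps that start from two molecules, drawn from a public data set and recomputed here, share this pattern. Of a structure only the changing bonds, and which of them have an atom in common, decide on membership; 10 non-hydrogen atoms is the largest member's size.

What are the two molecules? The one on the left is ketene, a chain of three heavy atoms: a methylene carbon, then C5, then O2. C5 carries two double bonds, one to the methylene carbon and one to O2, and O2 has no other neighbour. The partner is an enamine with a double bond between C1 and C6. C1 carries a methyl group and a hydrogen, C6 carries an amino group and a hydrogen, and the methyl and amino groups are drawn cis.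

Which atom meets which? C1, the carbon with the methyl group, bonds to C5, and C1-C5 forms. C6, the carbon with the amino group, bonds to O2, and C6-O2 forms. C6-C1 drops to a single bond, and C5-O2 drops to a single bond. At the saddle point, C1, C5, O2 and C6 form a ring of four atoms.

What is new in the product? It has a four-membered ring with oxygen in it. C6 now bears O2, the amino group and a hydrogen, and C1 bears C5, the methyl group and a hydrogen. C1 and C6 are stereocentres, each drawn with a defined configuration.

Both barriers count from the separated molecules, at B3LYP-D3(BJ)/def2-SVP, with geometries and harmonic frequencies of that level, as ideal gases at 298.15 K and 1 atm each; in this class two molecules meet at the saddle point. From electronic to Gibbs free energy a barrier adds three changes: zero-point energy, thermal enthalpy, and entropy times minus the temperature. This step's barrier: 17.9 kcal/mol in electronic energy, 33.2 kcal/mol in free energy; the correction is +15.3 kcal/mol. The entropy term alone comes to +13.6 kcal/mol: at the saddle point two molecules move as one unit, and free motion has turned into vibration. The class is counted over 181 steps: their median correction is +13.7 kcal/mol, and four in five of them fall between +12.1 kcal/mol and +15.3 kcal/mol; the step told here lies at the upper end of that range. An estimate for a further step of the class: its electronic barrier and 13.7 kcal/mol on top, give or take 1.6 kcal/mol; at least four counted steps in five bear that out. The rule's answer for this step is 31.6 kcal/mol, the calculated barrier 33.2 kcal/mol; they part by 1.6 kcal/mol: inside the margin.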